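Student: When ethene inserts into the amide bond of this acyl cyanide, what happens to the bonds along the way, and where does the top of the hill lie?

Tutor: Let us start with what the drawings show. One partner is ethene, `[CH2:2]=[CH2:4]`, two methylene ends, C2 and C4, joined by a double bond and carrying nothing but hydrogen. The other partner is `C[NH:1][C:9](=O)C#N`. Its nitrogen N1 bears a methyl group and one hydrogen, and it is bonded to the carbonyl carbon C9. C9 in turn carries the carbonyl oxygen and a cyano group. The product is `C[NH:1][CH2:4][CH2:2][C:9](=O)C#N`, in which the two carbons of ethene stand between N1 and C9.

Comparing the two sides tells us which bonds are involved. C2-C9 forms, and C4-N1 forms. N1-C9 breaks. C4-C2 drops to a single bond. The four reacting atoms, N1, C9, C2 and C4, make up a ring of four atoms at the transition state. The methyl group, the hydrogen on nitrogen, the carbonyl oxygen and the cyano group are drawn the same on both sides.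

That leaves several questions open. Where on the path does the transition state lie? How high is it? And does the old amide bond give way as the new carbon-carbon bond is made, or does one of them wait for the other?

Two conventions are needed for the numbers: energies are given in electronic energy at B3LYP-D3(BJ)/def2-SVP in the gas phase, unless something else is named, and a barrier is counted from the complex of the two partners; and the charges are IAO charges and the bond orders are of Wiberg's kind, in the IAO basis.

Now walk along the path and stop at the top, looking at the two contacts between ethene and the amide and at the bond that joins nitrogen to the carbonyl carbon. In the calculation, 33% into the stretch of the path in which the bonds change, the electronic energy at B3LYP-D3(BJ)/def2-SVP in the gas phase stands at 54.7 kcal/mol above the complex of the two partners; C2-C9 is 2.06 Å long (bond order 0.40), C4-N1 is 1.96 Å long (0.45), N1-C9 is 1.54 Å long (0.83). This is the saddle point itself, as the transition state comes at 33% of the stretch of the path in which the bonds change. The climb to it comes out as a 54.7 kcal/mol barrier in electronic energy above the complex of the two partners at B3LYP-D3(BJ)/def2-SVP in the gas phase. A single-point energy on the same geometry yields a 57.1 kcal/mol barrier in electronic energy above the complex of the two partners at ωB97M-V/def2-TZVP//B3LYP-D3(BJ)/def2-SVP in the gas phase.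

Next, move on toward the product side and look at the same three bonds again, paying attention to how long the link between N1 and C9 has become and what bond order it still keeps. There, 74% into the stretch of the path in which the bonds change, the electronic energy at B3LYP-D3(BJ)/def2-SVP in the gas phase stands at 16.5 kcal/mol above the complex of the two partners; C2-C9 is 1.60 Å long (bond order 0.89), C4-N1 is 1.49 Å long (0.97), N1-C9 is 1.85 Å long (0.40).

You can set these two stops side by side yourself, bond by bond. What remains is your question about the sequence of the bond being made at the carbonyl carbon and the bond being given up there. As for these two, along the path N1-C9 lags behind C2-C9.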